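`Br[c:9]1o[cH:1][cH:7][cH:8]1.O=C/[CH:4]=[CH:3]/C(F)(F)F>>O=C[C@H:4]1[C@H:1]2O[C@:9](Br)([CH:8]=[CH:7]2)[C@@H:3]1C(F)(F)F`

`Br[c:9]1o[cH:1][cH:7][cH:8]1.O=C/[CH:4]=[CH:3]/Cl>>O=C[C@@H:4]1[C@@H:1]2O[C@@:9](Br)([CH:8]=[CH:7]2)[C@H:3]1Cl`

Each of the two reactions drawn here, read from left to right, is a Diels-Alder reaction.

One change separates the two structures: the trifluoromethyl member has a trifluoromethyl group on C3, and the chloro member has a chlorine atom on C3. The rest of the drawing is shared. Both members start from the same bromofuran, a five-membered ring running C9, C8, C7, C1 and back through the ring oxygen to C9, with bromine on C9. Its partner is a short alkene: C3 and C4 are joined by a double bond, C4 carries a formyl group, and C3 carries the group that varies. No bond breaks as drawn. In each reaction C9-C3 forms and C1-C4 forms, and these are the two new bonds. C3-C4 drops to a single bond, C9-C8 and C7-C1 each drop to a single bond, and C8-C7 rises to a double bond. The changed group stands directly on a reacting atom: C3 is one end of the new bond to C9. Each product is a bicycle. C9, C8, C7, C1, C4 and C3 make a six-membered carbon ring, and the oxygen bridges C1 and C9. Bromine stays on C9, the formyl group on C4, and the trifluoromethyl group or the chlorine atom on C3.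

No structure is optimised anew for the other kind of energy: geometries and harmonic frequencies are those of B3LYP-D3(BJ)/def2-SVP; the numbers compared are barriers at B3LYP-D3(BJ)/def2-SVP in the gas phase; at 1.0 kcal/mol or less a gap counts as too close to call; the two barriers have the same kind of zero: the separated molecules; for the free energies every molecule counts as an ideal gas at 1 atm and 298.15 K; the free energy, unlike the electronic energy, counts that two separate molecules give up free motion to reach one saddle point.

In electronic energy the calculation gives 11.7 kcal/mol for the trifluoromethyl member and 16.4 kcal/mol for the chloro member: the two lie 4.7 kcal/mol apart, and the trifluoromethyl member has the lower barrier.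

In free energy one finds a barrier of 26.9 kcal/mol for the trifluoromethyl member and of 31.0 kcal/mol for the chloro member: the two lie 4.1 kcal/mol apart, and the trifluoromethyl member has the lower barrier.

The change from electronic energy to free energy moves the trifluoromethyl member's barrier by +15.2 kcal/mol and the chloro member's by +14.6 kcal/mol; the chloro member's barrier less the trifluoromethyl member's makes a gap of +4.7 kcal/mol before the change and of +4.1 kcal/mol after, a move of 0.6 kcal/mol.

With 3,505 pairs of 3,749 reactions of this class counted, the sizes of the moves have these medians: 15.0 kcal/mol for a barrier, 0.3 kcal/mol for a gap; for eight of ten gaps the move is 0.7 kcal/mol or less; 2,051 of the pairs have a gap that is called in electronic energy: in free energy the order is kept in 1,832 of these, turned round in 1 and too close to call in 218; this pair is one of those counted.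

When a further pair of the class is taken up, carry the gap over from electronic energy to free energy unchanged and allow 0.7 kcal/mol, which covers eight cases of ten; a barrier by itself moves by 15.0 kcal/mol in the median, at least twice as far as a gap (0.3 kcal/mol); these numbers leave aside how near the harmonic treatment comes to the truth.

Here the gap moves by 0.6 kcal/mol, which is within the allowance of 0.7 kcal/mol; the trifluoromethyl member has the lower barrier in electronic energy and in free energy alike: the order holds.

How often such an estimate holds was counted on some computed cases of the class; for further cases it may hold less often.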